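Let us stand at the board and begin with what the drawing gives us. One partner, `[BH3-:1][NH+:7](CCC)CCC`, is built around nitrogen N7. N7 carries two propyl groups, one hydrogen, H7, and a bond to boron B1. B1 carries three hydrogens, and one of them is named H1. As drawn, N7 bears a formal plus charge and B1 a formal minus charge. The other partner, `[CH2:8]=[O:6]`, has C8 joined to O6 by a double bond. C8 carries two hydrogens and O6 carries none. H7 sits on N7 and H1 sits on B1, and N7 and B1 are bonded to each other, so the two hydrogens stand on neighbouring atoms.

The whole step, with labels on the reacting atoms, is `CCC[NH+:7](CCC)[BH3-:1].[CH2:8]=[O:6]>>CCC[N:7](CCC)[BH2:1].[CH3:8][OH:6]`. As drawn, from left to right, this step is a transfer of two hydrogens from an amine borane to a carbonyl group. Reading the two sides against each other, H7 moves from N7 to O6 and H1 moves from B1 to C8. So H7-O6 and H1-C8 form, while H7-N7 and B1-H1 break. C8-O6 drops to a single bond. On the right of the arrow stands `[BH2:1][N:7](CCC)CCC`, with N7 still joined to B1 and the formal charges gone, next to `[CH3:8][OH:6]`, where C8 now carries the former H1 and O6 carries the former H7.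

We want three things from the calculation: where the saddle point lies, what its height is, and where the atoms are on each side of it. Two conventions go on the board. The level is B3LYP-D3(BJ)/def2-SVP in the gas phase and the energies are given in electronic energy, unless something else is named; a barrier is counted from the complex of the two partners. The bond orders are of Wiberg's kind, in the IAO basis and the charges are IAO charges.

Now we follow the path from the reactant end, with our eyes on H7 and H1, where at 2% of the stretch of the path in which the bonds change the electronic energy at B3LYP-D3(BJ)/def2-SVP in the gas phase is 2.3 kcal/mol above the complex of the two partners, with H7-O6 at 1.76 Å (bond order 0.07), H1-C8 at 2.01 Å (0.08), H7-N7 at 1.03 Å (0.81), B1-H1 at 1.24 Å (0.88).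

Where does the transition state lie? The transition state comes at 41% of the stretch of the path in which the bonds change. How high is the transition state for the passage of H7 and H1? The climb comes out as a barrier of 7.6 kcal/mol in electronic energy above the complex of the two partners at B3LYP-D3(BJ)/def2-SVP in the gas phase. Next to that comes a barrier of 12.8 kcal/mol in electronic energy above the complex of the two partners at ωB97M-V/def2-TZVP//B3LYP-D3(BJ)/def2-SVP in the gas phase. How far have the bond changes around H7 and H1 come there? Judged by how far the bond changes have come at the transition state, 40% on average (under 40% early, over 60% late), the transition state is central; the per cent of the stretch says where it lies on the way, which is another measure. Along the path the bonds change in one stage.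

Beyond the transition state we come back to H7 and H1, where at 76% of the stretch of the path in which the bonds change the electronic energy at B3LYP-D3(BJ)/def2-SVP in the gas phase is 9.7 kcal/mol below the complex of the two partners, with H7-O6 at 0.98 Å (bond order 0.77), H1-C8 at 1.11 Å (0.88), H7-N7 at 1.75 Å (0.10), B1-H1 at 1.86 Å (0.08). At 76% of that stretch the path is not yet at its end: the energy there lies 10.4 kcal/mol above the minimum at the product end of the path. The calculation gives a reaction energy in electronic energy between the minima at the two ends of the path at B3LYP-D3(BJ)/def2-SVP in the gas phase that comes to -20.1 kcal/mol.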